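Start with what the forecaster could see, and what it could not. It had the two drawn molecules, the product, the list of bonds that change and the questions asked; it had no number from any calculation. You are in the same position for the moment, so look at the structures with me: partner A is `C[C-:7]=[N+:9]=[N:8]N`, which bears C7, N8 and N9, and partner B is `[CH:3]#[C:4]N`, which bears C3 and C4. In partner A, C7 carries a methyl group and a formal negative charge, the central N9 carries the formal positive charge, and N8 carries an amino group. In partner B, C4 carries an amino group and C3 carries a hydrogen. What has to happen? C4-C7 forms, N8-C3 forms, and the reacting atoms make a ring of five atoms, which ends up as the ring of `Cc1nn(N)cc1N`.

Now the forecast. The forecaster reasoned that the amino group on C4 pushes electron density onto C3, so that C3 would be the nucleophilic end of the alkyne and C4 the electrophilic end. In the forecaster's view C7 was the nucleophilic terminus of the other molecule and N8 the electrophilic one. It reasoned that both pairings were therefore matched. Because it thought the amino group on the alkyne a very strong donor, it expected the contact between C3 and N8 to run ahead, and it expected N8-C3 to be the shorter of the two new bonds at the transition state. For the barrier, the forecaster argued that a highly nucleophilic alkyne and a reactive partner should keep the climb below that of the unsubstituted parent pair. It expected a strongly exothermic ring closure, and it concluded that the transition state should be early with both new bonds still long.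

What does the geometry of the saddle point look like? Take the carbon-carbon contact. The calculation gives C4-C7 measuring 2.30 Å at the transition state, against C4-C7 measuring 1.43 Å at the product end of the path. On this length, the blind forecast of 2.45 Å for C4-C7 at the transition state was 0.15 Å too long, which counts as a hit. And the carbon-nitrogen contact? Here the calculation gives N8-C3 measuring 2.55 Å, against N8-C3 measuring 1.37 Å at the product end of the path. On this second length, the blind forecast of 2.15 Å for N8-C3 at the transition state was 0.40 Å too short. The guess that N8-C3 would be the shorter new bond at the transition state did not hold.

How far have the bonds come at that point? You need a convention here: charges are IAO charges and bond orders are Wiberg bond orders in the IAO basis, at B3LYP-D3(BJ)/def2-SVP. By that yardstick the calculation finds that C4-C7 stands at 17% of its change in bond order at the transition state, and that N8-C3 stands at 12% of its change in bond order. The alkyne bond shows a bond order of 2.54 for C4-C3. As for the course of the path, along the path the bonds change in one stage. On the position of the saddle point, the blind forecast that the transition state would be early holds: the saddle point is early.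

Which question is left? The height of the climb. One more convention before any energy: barriers are counted from the separated molecules; unless something else is named they are given in electronic energy, in the gas phase, at ωB97M-V/def2-TZVP//B3LYP-D3(BJ)/def2-SVP. You can split the climb into what each molecule pays to bend and what the two get back from each other, and the calculation finds that the 8.0 kcal/mol of electronic energy to distort partner A, the 5.0 kcal/mol of electronic energy to distort partner B and the electronic interaction energy of -9.6 kcal/mol between them add up to the barrier of 3.4 kcal/mol in electronic energy above the separated molecules at B3LYP-D3(BJ)/def2-SVP in the gas phase. On the same structures a second functional gives a barrier in electronic energy above the separated molecules at M06-2X/def2-TZVP//B3LYP-D3(BJ)/def2-SVP in the gas phase that comes to 8.8 kcal/mol. With a third functional the calculation gives a barrier in electronic energy above the separated molecules at ωB97M-V/def2-TZVP//B3LYP-D3(BJ)/def2-SVP in the gas phase that comes to 7.4 kcal/mol. On that height, the blind forecast of 10.0 kcal/mol for the barrier in electronic energy above the separated molecules at ωB97M-V/def2-TZVP//B3LYP-D3(BJ)/def2-SVP in the gas phase was 2.6 kcal/mol too high.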